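Read from the structures, `CC(=O)[N-:7]/[N+:8](C)=[N:9]/C.C[C:5]#[CH:2]>>CC(=O)[N:7]1[N:8](C)[N:9](C)[C:5](C)=[CH:2]1` places an acetyl group on N7, a methyl group on N8 and a methyl group on N9, while C5 of the alkyne bears a methyl group and C2 bears a hydrogen. N7 carries the formal negative charge and N8 the formal positive charge. The step drawn here, read from left to right, is a 1,3-dipolar cycloaddition of an azimine to an alkyne. Two bonds form, N9-C5 and N7-C2, and the reacting atoms make a ring of five atoms at the transition state. N9-N8 drops to a single bond and C5-C2 drops to a double bond.

The forecaster reasoned that the acetyl group on N7 should delocalise the negative charge into the carbonyl. It reasoned that this terminus would be less nucleophilic and that the barrier would rise. The forecaster judged the alkyne a poor partner. The forecaster expected both features to push the barrier upward. The forecaster expected a strongly exothermic step from two new sigma bonds in a conjugated ring. It reasoned that the lost amide-type delocalisation and three adjacent nitrogen atoms would temper that gain. It thought the weak nitrogen-nitrogen bonds of the product would temper it further.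

How high the barrier stands comes next. Unless something else is named, an energy here is an electronic energy at ωB97M-V/def2-TZVP on geometries from B3LYP-D3(BJ)/def2-SVP in the gas phase, and a barrier is counted from the separated molecules. The calculation yields a barrier in electronic energy above the separated molecules at ωB97M-V/def2-TZVP//B3LYP-D3(BJ)/def2-SVP in the gas phase that comes to 13.8 kcal/mol. On the height of the climb, the blind forecast of 22.0 kcal/mol for the barrier in electronic energy above the separated molecules at ωB97M-V/def2-TZVP//B3LYP-D3(BJ)/def2-SVP in the gas phase was 8.2 kcal/mol too high.

Zero-point energy is the energy of vibration that every molecule retains in its lowest vibrational state. With this term included, the saddle point stands at a barrier in electronic energy with zero-point energy above the separated molecules at ωB97M-V/def2-TZVP//B3LYP-D3(BJ)/def2-SVP in the gas phase that comes to 15.4 kcal/mol. The step to enthalpy brings a barrier in enthalpy above the separated molecules at ωB97M-V/def2-TZVP//B3LYP-D3(BJ)/def2-SVP in the gas phase that comes to 14.5 kcal/mol. Free energy enters with a barrier in free energy (harmonic, 1 atm) above the separated molecules at ωB97M-V/def2-TZVP//B3LYP-D3(BJ)/def2-SVP in the gas phase that comes to 27.9 kcal/mol. The treatment of low modes appears in a barrier in free energy (low modes after Grimme, 1 atm) above the separated molecules at ωB97M-V/def2-TZVP//B3LYP-D3(BJ)/def2-SVP in the gas phase that comes to 27.6 kcal/mol. The change of standard state leads to a barrier in free energy (harmonic, 1 M) above the separated molecules at ωB97M-V/def2-TZVP//B3LYP-D3(BJ)/def2-SVP in the gas phase that comes to 26.0 kcal/mol. Both adjustments at once yield a barrier in free energy (low modes after Grimme, 1 M) above the separated molecules at ωB97M-V/def2-TZVP//B3LYP-D3(BJ)/def2-SVP in the gas phase that comes to 25.7 kcal/mol.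

A second zero yields a barrier in electronic energy above the complex of the two partners at ωB97M-V/def2-TZVP//B3LYP-D3(BJ)/def2-SVP in the gas phase that comes to 19.3 kcal/mol. Its free-energy counterpart is a barrier in free energy (harmonic, 1 M) above the complex of the two partners at ωB97M-V/def2-TZVP//B3LYP-D3(BJ)/def2-SVP in the gas phase that comes to 23.8 kcal/mol.

The path ends at the ring `CC(=O)N1C=C(C)N(C)N1C`. The step has a reaction energy in electronic energy between the minima at the two ends of the path at ωB97M-V/def2-TZVP//B3LYP-D3(BJ)/def2-SVP in the gas phase that comes to -49.1 kcal/mol. The step also has a reaction energy in electronic energy between the minima at the two ends of the path at B3LYP-D3(BJ)/def2-SVP in the gas phase that comes to -49.2 kcal/mol. The step further has a reaction energy in electronic energy between the separate, relaxed molecules of the two sides at ωB97M-V/def2-TZVP//B3LYP-D3(BJ)/def2-SVP in the gas phase that comes to -64.5 kcal/mol. The blind forecast of -45.0 kcal/mol for the reaction energy in electronic energy between the separate, relaxed molecules of the two sides at ωB97M-V/def2-TZVP//B3LYP-D3(BJ)/def2-SVP in the gas phase was 19.5 kcal/mol too high.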